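The step to read is `COC(=O)[N:7]=[N+:8]=[N-:3].COC(=O)C[C:5]#[CH:2]>>COC(=O)C[c:5]1[n:3][n:8][n:7](C(=O)OC)[cH:2]1`. On the azide, N7 carries a methyl ester group directly: the carbonyl carbon of that group is bonded to N7. N7 is also bonded to N8, the central nitrogen of the chain, which bears the formal positive charge, while the terminal nitrogen N3 bears the formal negative charge. In the alkyne, the triple bond C2-C5 joins the two reacting carbons. C2 is the terminal carbon and carries one hydrogen. C5 carries a methylene group, and that methylene group is attached to another methyl ester group. Each partner thus holds one ester group: on the azide it sits on a reacting atom, and on the alkyne it sits one carbon removed from a reacting atom.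

The step drawn here, read from left to right, is a 1,3-dipolar cycloaddition of an azide to an alkyne. Two bonds form, N7-C2 and N3-C5, and neither partner loses an atom. The product holds a ring of five atoms, three of them nitrogen and two of them carbon. In the drawn ring, N8 lies between N3 and N7, C2 keeps its hydrogen, C5 keeps its methylene group and N7 keeps its ester group. C2-C5, drawn triple in the alkyne, and N8-N3, drawn double in the azide, both stand in that ring.

For the energies, unless something else is named, barriers are counted from the complex of the two partners and given in electronic energy, in the gas phase, at B3LYP-D3(BJ)/def2-SVP. By bond order is meant the Wiberg bond order in the IAO basis. The path has a single stage. The atom pairs to look at are N7 with C2 and N3 with C5: once 3% of the stretch of the path in which the bonds change lies behind, the electronic energy at B3LYP-D3(BJ)/def2-SVP in the gas phase has come to 18.5 kcal/mol above the complex of the two partners; N7-C2 measures 2.43 Å (bond order 0.07), N3-C5 measures 2.59 Å (0.07).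

Where does the transition state lie? 33% of the stretch of the path in which the bonds change lies before the transition state. How high does it stand? The calculation gives a barrier of 23.3 kcal/mol in electronic energy above the complex of the two partners at B3LYP-D3(BJ)/def2-SVP in the gas phase. Beside it stands a barrier of 27.3 kcal/mol in electronic energy above the complex of the two partners at ωB97M-V/def2-TZVP//B3LYP-D3(BJ)/def2-SVP in the gas phase. How far have the two forming bonds come at the transition state? The two forming bonds have made 22% of their change in bond order at the transition state, on average: by that measure (under 40% early, over 60% late) it is early; where it lies on the way, in per cent of the stretch, is another measure.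

Again the pairs to read are N7 with C2 and N3 with C5: once 75% of the stretch of the path in which the bonds change lies behind, the electronic energy at B3LYP-D3(BJ)/def2-SVP in the gas phase has come to 5.1 kcal/mol below the complex of the two partners; N7-C2 measures 1.78 Å (bond order 0.83), N3-C5 measures 1.63 Å (0.93). The point at 75% of that stretch is not the path's end: its energy stands 53.8 kcal/mol above the minimum at the product end of the path. The step has a -58.9 kcal/mol reaction energy in electronic energy between the minima at the two ends of the path at B3LYP-D3(BJ)/def2-SVP in the gas phase.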